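Two small molecules meet here. The diazo compound `C[CH:5]=[N+:2]=[N-:6]` is a chain of three atoms, C5, N2 and N6. C5 bears a methyl group and a hydrogen, N2 in the middle carries the formal positive charge, and N6 at the outer end carries the formal negative charge and no substituent. The alkyne `Clc1cccc(C[C:9]#[CH:7])c1` has two carbons in its triple bond. C7 at the end bears a hydrogen, while C9 bears a methylene group that links it to a benzene ring with a chlorine atom on it. Each end of the diazo chain can meet either alkyne carbon.

Two rings can be drawn from this pair, and both hold five atoms: C5, N2, N6 and the two alkyne carbons. In the substituted carbon at nitrogen path, `C[CH:5]=[N+:2]=[N-:6].Clc1cccc(C[C:9]#[CH:7])c1>>C[C@H:5]1[N:2]=[N:6][C:9](Cc2cccc(Cl)c2)=[CH:7]1`, the new bonds are C5-C7 and N6-C9, and the benzyl-bearing carbon ends up joined to nitrogen in the product `C[C@@H]1C=C(Cc2cccc(Cl)c2)N=N1`. In the substituted carbon at carbon path, `C[CH:5]=[N+:2]=[N-:6].Clc1cccc(C[C:9]#[CH:7])c1>>C[C@@H:5]1[N:2]=[N:6][CH:7]=[C:9]1Cc1cccc(Cl)c1`, the new bonds are C5-C9 and N6-C7, and the benzyl-bearing carbon ends up joined to C5 in the product `C[C@@H:5]1[N:2]=[N:6][CH:7]=[C:9]1Cc1cccc(Cl)c1`. On either path C5-N2 drops to a single bond, and the triple bond between C7 and C9 becomes a double bond. In both products the methyl group stays on C5 and the benzyl group stays on C9.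

Which of the two pairings should meet the lower barrier? The forecaster reasoned that C5 would be the nucleophilic end of the diazo compound. It reasoned that N6 would be the weaker end. The forecaster thought that C7 would be the accessible and electrophilic alkyne carbon, and that the benzyl arm would shield C9. The forecaster argued that C5 would therefore pair with C7 and N6 with C9. It reasoned that C5 meeting C9 would bring the methyl and benzyl groups head to head, while the other pairing would keep them apart. The forecaster expected that the substituted carbon at nitrogen path would have the lower barrier.

Unless the sentence names something else, read every energy as electronic energy at ωB97M-V/def2-TZVP on geometries from B3LYP-D3(BJ)/def2-SVP in the gas phase and every barrier as measured from the separated molecules. For the two barriers, the blind forecast that the substituted carbon at nitrogen path would have the lower barrier does not hold: the barrier in electronic energy above the separated molecules at ωB97M-V/def2-TZVP//B3LYP-D3(BJ)/def2-SVP in the gas phase on the substituted carbon at carbon path, 13.9 kcal/mol, and that on the substituted carbon at nitrogen path, 13.9 kcal/mol, are about the same.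

Next come the saddle points themselves. By bond order is meant the Wiberg bond order in the IAO basis, at B3LYP-D3(BJ)/def2-SVP. In each of them the reacting atoms form a ring of five atoms. Where C5 meets C7, the optimised structure has lengths of 2.23 Å for C5-C7 and 2.39 Å for N6-C9 at the transition state of the substituted carbon at nitrogen path. C5-C7 stands at 30% of its change in bond order, and N6-C9 stands at 21% of its change in bond order. Where C5 meets C9, the computed structure has lengths of 2.27 Å for C5-C9 and 2.31 Å for N6-C7 at the transition state of the substituted carbon at carbon path. C5-C9 stands at 29% of its change in bond order, and N6-C7 stands at 23% of its change in bond order. As for the position of these saddle points on the path, the transition state is early in both paths.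

The two barriers can now be set directly against each other: the barrier in electronic energy above the separated molecules at ωB97M-V/def2-TZVP//B3LYP-D3(BJ)/def2-SVP in the gas phase of the substituted carbon at nitrogen path and that of the substituted carbon at carbon path lie 0.0 kcal/mol apart, which counts as about the same. The substituted carbon at nitrogen path and the substituted carbon at carbon path lie too close to name a winner.

The two product rings differ in the neighbour of the benzyl-bearing carbon C9, which is N6 in one and C5 in the other. For these ring products, the reaction energy in electronic energy between the separate, relaxed molecules of the two sides at ωB97M-V/def2-TZVP//B3LYP-D3(BJ)/def2-SVP in the gas phase on the substituted carbon at nitrogen path, -60.6 kcal/mol, is lower than that on the substituted carbon at carbon path, -59.4 kcal/mol. A second pair of barriers comes from the method that supplied the geometries: the barrier in electronic energy above the separated molecules at B3LYP-D3(BJ)/def2-SVP in the gas phase on the substituted carbon at carbon path, 10.5 kcal/mol, and that on the substituted carbon at nitrogen path, 10.6 kcal/mol, are about the same.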